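The acetoxy member: `CC(=O)O[C:5](/[CH:3]=[N:7]/C)=[C:9](\C)[CH3:1]>>CC(=O)O/[C:5](=[CH:3]/[NH:7]C)[C:9](C)=[CH2:1]`

The trifluoromethyl member: `C/[N:7]=[CH:3]/[C:5](C(F)(F)F)=[C:9](/C)[CH3:1]>>C[NH:7]/[CH:3]=[C:5](/C(F)(F)F)[C:9](C)=[CH2:1]`

The two reactions drawn here belong to one class: read from left to right, each is a [1,5] sigmatropic shift of hydrogen from a methyl group, cis to the imine carbon and facing the lone pair of nitrogen, to the nitrogen of a 1-azadiene, giving a dienamine.

One group separates the two structures: C5 carries an acetoxy group, bound through oxygen, in the acetoxy member, and a trifluoromethyl group, bound through carbon, in the trifluoromethyl member. All the rest is drawn alike. Each reactant is an open chain with N7 double-bonded to C3, C3 joined to C5, and C5 double-bonded to C9. N7 carries a methyl group, and C3 carries one hydrogen. C9 carries two methyl groups; the carbon of one of them is C1, which holds H1. Note for later: H1-C1 breaks and H1-N7 forms. In the same step, C1-C9 rises to a double bond, C9-C5 drops to a single bond, C5-C3 rises to a double bond and C3-N7 drops to a single bond. The reacting chain runs C1, C9, C5, C3, N7, with C5 as its middle atom. The varied group therefore sits two bonds from each atom that exchanges H1, on an atom that keeps all its neighbours. Each product has H1, a methyl group and C3 on N7, C3 double-bonded to C5, and a methylene end at C1, double-bonded to C9.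

The energies at both levels rest on the geometries optimised at B3LYP-D3(BJ)/def2-SVP; a barrier means, for both members, the height above the reactant at its lowest located minimum; all barriers here are electronic energies in the gas phase; gaps of 1.0 kcal/mol or less are left uncalled.

At B3LYP-D3(BJ)/def2-SVP the calculation gives 27.1 kcal/mol for the acetoxy member and 21.6 kcal/mol for the trifluoromethyl member; the gap is 5.5 kcal/mol, and the lower barrier is the trifluoromethyl member's.

The acetoxy member's barrier stands at 30.8 kcal/mol and the trifluoromethyl member's at 25.5 kcal/mol at ωB97M-V/def2-TZVP: the two lie 5.3 kcal/mol apart, and the trifluoromethyl member has the lower barrier.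

Going from B3LYP-D3(BJ)/def2-SVP to ωB97M-V/def2-TZVP, the barrier of the acetoxy member moves by +3.7 kcal/mol, that of the trifluoromethyl member by +3.9 kcal/mol; taken as the trifluoromethyl member's barrier less the acetoxy member's, the gap is -5.5 kcal/mol at B3LYP-D3(BJ)/def2-SVP and -5.3 kcal/mol at ωB97M-V/def2-TZVP, a move of 0.2 kcal/mol.

Across 59 counted pairs of 47 reactions in this class, the median size of a barrier's move is 3.9 kcal/mol, that of a gap's move 0.3 kcal/mol; 0.8 kcal/mol or less holds for eight of ten gaps; where the gap is called at B3LYP-D3(BJ)/def2-SVP, in 44 pairs, the order holds at ωB97M-V/def2-TZVP in 39, turns in none and is too close to call in 5; this pair is one of those counted.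

If a further pair of this class is in question, take the gap at B3LYP-D3(BJ)/def2-SVP as the estimate of the gap at ωB97M-V/def2-TZVP, usually to within 0.8 kcal/mol; the barriers themselves move at least twice as far: 3.9 kcal/mol in the median against 0.3 kcal/mol; these numbers are on the change of level alone, not on how true either level is.

Here the gap moves by 0.2 kcal/mol and so lies within the 0.8 kcal/mol that eight of ten keep; the trifluoromethyl member has the lower barrier at B3LYP-D3(BJ)/def2-SVP and at ωB97M-V/def2-TZVP alike: the order holds.

How often such an estimate holds was counted on some computed cases of the class; for further cases it may hold less often.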